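`CC(=O)N1[CH2:6][CH:8]=[C:3]([Si](C)(C)C)[CH2:4]1>>CC(=O)n1[cH:6][cH:8][c:3]([Si](C)(C)C)[cH:4]1.[H][H]`

`CC(=O)N1[CH2:6][CH:8]=[C:3](C)[CH2:4]1>>CC(=O)n1[cH:6][cH:8][c:3](C)[cH:4]1.[H][H]`

Taken from left to right as drawn, the one reaction is a loss of dihydrogen from a five-membered ring (a 1,4-elimination across the ring) and so is the other.

The single change: the trimethylsilyl member carries a trimethylsilyl group on C3 where the methyl member carries a methyl group. Left-hand side, in each member: one molecule, a five-membered ring made of the nitrogen and C6, C8, C3 and C4, with an acetyl group on that nitrogen, a double bond between C8 and C3, and a methylene at both C4 and C6. Right-hand side: two molecules, the ring compound with its acetyl group and its group on C3, and dihydrogen. The bonds that differ are the same for both members. H6-H4 forms, joining the hydrogen taken off C6 to the one taken off C4. C6-H6 breaks and C4-H4 breaks, which leaves one hydrogen each on C6 and C4. Written with alternating bonds, the right-hand ring has C6-C8 risen to a double bond, C3-C4 risen to a double bond, and C8-C3 dropped to a single bond. The changed group sits on C3 on both sides: directly on an atom whose ring bonds change, next to C4, which loses H4, and two ring bonds away from C6, which loses H6.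

Lower means further towards the negative; at 1.0 kcal/mol or less apart, two reaction energies are too close to call; both reaction energies are defined alike: the difference between the separate, relaxed molecules of the two sides, with the left-hand side subtracted; what is compared throughout is the electronic reaction energy in the gas phase; the same structures, those optimised at B3LYP-D3(BJ)/def2-SVP, are used at both levels.

Taken at B3LYP-D3(BJ)/def2-SVP, the reaction energy is 15.1 kcal/mol in the trimethylsilyl member's case and 16.9 kcal/mol in the methyl member's: the trimethylsilyl member is lower in reaction energy by 1.8 kcal/mol.

For the reaction energy at B3LYP-D3(BJ)/def2-TZVP the calculation returns 13.7 kcal/mol for the trimethylsilyl member and 15.6 kcal/mol for the methyl member; the two differ by 1.9 kcal/mol, with the trimethylsilyl member the lower.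

On paper, the methyl member's reaction forwards and the trimethylsilyl member's backwards add up to an exchange, whose energy is the methyl member's reaction energy less the trimethylsilyl member's.

On going from B3LYP-D3(BJ)/def2-SVP to B3LYP-D3(BJ)/def2-TZVP the reaction energy of the trimethylsilyl member shifts by -1.4 kcal/mol, the one of the methyl member by -1.3 kcal/mol; that takes the difference from +1.8 kcal/mol to +1.9 kcal/mol: a change of 0.1 kcal/mol.

For this class the count runs over 213 pairs, which draw on 178 reactions: one reaction energy shifts by 1.0 kcal/mol and a pair's difference by 0.1 kcal/mol (median sizes); in eight pairs out of ten the difference changes by 0.2 kcal/mol at most; a lower member can be named at B3LYP-D3(BJ)/def2-SVP in 88 pairs: at B3LYP-D3(BJ)/def2-TZVP the same member is lower in 85, the other in none, and the call is too close in 3; this pair is part of that count.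

If the pair is a new one of this class, estimate the difference at B3LYP-D3(BJ)/def2-TZVP by the one at B3LYP-D3(BJ)/def2-SVP; eight times out of ten the two lie within 0.2 kcal/mol; in 85 of the 88 ranked pairs the lower member stays the same; for a single reaction energy the median shift is 1.0 kcal/mol, two times the difference's 0.1 kcal/mol or more; the accuracy of either level is not what these counts test.

Held against that rule, this pair's difference changes by 0.1 kcal/mol, within the rule's 0.2 kcal/mol; the trimethylsilyl member stays the lower member, at B3LYP-D3(BJ)/def2-SVP and at B3LYP-D3(BJ)/def2-TZVP.

How often such an estimate holds was counted on some computed cases of the class; for further cases it may hold less often.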